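`C[C:1]#[N+:4][C-:8](F)[CH:7]=[CH2:3]>>C[C:1]1=[N:4][C:8](F)=[CH:7][CH2:3]1`

`C[C:1]#[N+:4][C-:8](Cl)[CH:7]=[CH2:3]>>C[C:1]1=[N:4][C:8](Cl)=[CH:7][CH2:3]1`

Taken from left to right as drawn, the one reaction is a 1,5-electrocyclisation of a C-vinyl nitrile ylide and so is the other.

The single change between the two structures is the halogen: fluorine in the fluoro member, chlorine in the chloro member. The left-hand side of each reaction is an open chain, with a formal positive charge on N4 and a formal negative charge on C8, and with C7 and C3 making up the vinyl end attached at C8. The right-hand side of each is a five-membered ring that carries no formal charges. In both reactions the right-hand side has one bond that the left-hand side lacks, C1-C3, which closes the ring, and no link between two atoms is gone. C8-C7 rises to a double bond, C7-C3 drops to a single bond, and C1-N4 drops from a triple to a double bond. On each side the halogen sits on C8, an atom whose bond to C7 changes. C8 is joined to the ends of the new bond through N4 to C1 and through C7 to C3.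

For both members the reaction energy is taken between the reactant and the product, each at its lowest located minimum, right-hand side less left-hand side; neither the level nor the medium changes: each number is a reaction energy at B3LYP-D3(BJ)/def2-SVP in the gas phase; a difference of 1.0 kcal/mol or less is too close to call; above that, the lower reaction energy is the more negative or less positive one; structures are not part of the comparison: reactants and products are those of B3LYP-D3(BJ)/def2-SVP, and so are the harmonic frequencies; each free energy is that of ideal gases at 1 atm and 298.15 K. Taken in electronic energy, the reaction energy is -45.0 kcal/mol in the fluoro member's case and -41.9 kcal/mol in the chloro member's; the fluoro member's reaction energy is the lower of the two, by 3.1 kcal/mol. The fluoro member has a reaction energy of -41.4 kcal/mol in free energy, the chloro member one of -38.6 kcal/mol; the two differ by 2.8 kcal/mol, with the fluoro member the lower. The chloro member's reaction energy less the fluoro member's equals the energy of an exchange on paper, in which the chloro member's reaction runs forwards and the fluoro member's backwards. The fluoro member's reaction energy shifts by +3.6 kcal/mol between electronic energy and free energy; the chloro member's shifts by +3.3 kcal/mol; the difference between the two changes by 0.3 kcal/mol, from +3.1 kcal/mol to +2.8 kcal/mol. Within the class (112 counted pairs from 98 reactions), a pair's difference changes by a median of 0.6 kcal/mol, against 3.9 kcal/mol for a reaction energy alone, both as sizes; in eight pairs out of ten the change is 1.1 kcal/mol or less; ranking is possible in electronic energy for 81 pairs: in free energy the ranking comes out the same in 78, opposite in none, too close to call in 3; that count includes this pair. For a pair of the class that was not counted, carry the difference in electronic energy over unchanged; eight times out of ten the difference in free energy lies within 1.1 kcal/mol of that; of the 81 ranked pairs the ranking survives in 78; one reaction energy alone shifts by 3.9 kcal/mol in the median, at least double the 0.6 kcal/mol of a difference; agreement between the two settings is counted; the accuracy of the harmonic treatment is a separate matter. The rule, applied to this pair, misses by 0.3 kcal/mol, within the 1.1 kcal/mol allowed; and the fluoro member keeps the lower reaction energy from electronic energy to free energy.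

How often such an estimate holds was counted on some computed cases of the class; for further cases it may hold less often.

B3LYP-D3(BJ)/def2-SVP puts the electronic reaction energies too high: on the same geometries ωB97M-V/def2-TZVP gives -53.9 kcal/mol for the fluoro member and -52.0 kcal/mol for the chloro member.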